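What the forecaster could see was the drawing, the bonds that change, the level and the medium, and what it could not see was any number from the calculation. The step as drawn is `CC[S:8][O:4][CH2:1][C:9]#[C:6]COC>>CC[S@@:8](=[O:4])[C:6](COC)=[C:9]=[CH2:1]`. As drawn, from left to right, this step is a [2,3]-sigmatropic rearrangement of a propargylic sulfenate to an allenyl sulfoxide.

Read the left side along the chain. S8 carries an ethyl group and is joined to O4, O4 is joined to the methylene carbon C1, and C1 is joined to the alkyne carbon C9. C9 is tied by a triple bond to C6, and C6 carries the methoxymethyl group. On the right side, S8 keeps its ethyl group, is joined to C6 and holds O4 by a double bond. C6, C9 and C1 now make up the allene, with C1 as its bare methylene end. So C6-S8 forms and C1-O4 breaks. O4-S8 rises to a double bond and C9-C1 rises to a double bond, while the link between C6 and C9 goes from a triple bond in the drawing to a double bond. Counting from S8 through O4, C1 and C9 to C6 gives five atoms, so the new bond closes a ring through them.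

From these structures the forecaster reasoned that the product would swap a weak sulfur-oxygen single bond and a carbon-oxygen bond for a strong sulfoxide-type sulfur-oxygen bond and a carbon-sulfur bond. It expected the barrier to be low on those grounds. The forecaster argued that the bare methylene end C1 would offer nothing to stabilise a developing charge. It expected the event to stay close to synchronous. The forecaster pictured the breaking C1-O4 as stretched at the transition state. It expected the forming C6-S8 to be the longer of the two, since sulfur bonds should be long by nature. It expected bond making and bond breaking to be roughly balanced, and it expected the transition state to sit near the middle of the path.

Now for the calculation, starting with the energies. Unless something else is named, an energy here is an electronic energy with zero-point energy at M06-2X/def2-TZVP on geometries from B3LYP-D3(BJ)/def2-SVP in the gas phase and a barrier is counted from the reactant at its lowest located minimum. The path runs in one stage. For the step as a whole, the calculation gives a reaction energy that comes to -2.3 kcal/mol in electronic energy with zero-point energy between the reactant and the product, each at its lowest located minimum at M06-2X/def2-TZVP//B3LYP-D3(BJ)/def2-SVP in the gas phase. The climb itself is a 20.7 kcal/mol barrier in electronic energy with zero-point energy above the reactant at its lowest located minimum at M06-2X/def2-TZVP//B3LYP-D3(BJ)/def2-SVP in the gas phase. The blind forecast of 18.0 kcal/mol for the barrier in electronic energy with zero-point energy above the reactant at its lowest located minimum at M06-2X/def2-TZVP//B3LYP-D3(BJ)/def2-SVP in the gas phase turned out 2.7 kcal/mol too low.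

A synthetic chemist looks at the bonds next, and the new bond to sulfur comes up for inspection with C6-S8 measuring 1.85 Å at the product end of the path and C6-S8 measuring 2.17 Å at the transition state. The forecast of 2.35 Å for C6-S8 turned out 0.18 Å too long. On the oxygen side, the optimised structures have C1-O4 measuring 1.43 Å at the reactant end of the path and C1-O4 measuring 1.80 Å at the transition state. The forecast of 2.05 Å for C1-O4 turned out 0.25 Å too long.

Lengths alone say little about how far each bond has travelled, so charges and bond orders come in here. Charges are IAO charges and bond orders are Wiberg bond orders in the IAO basis, at B3LYP-D3(BJ)/def2-SVP. On the sulfur, the calculation has a charge of 0.31 e on S8 at the reactant end of the path and a charge of 0.70 e on S8 at the transition state. The oxygen it is bound to carries a charge of -0.50 e on O4 at the reactant end of the path and a charge of -0.64 e on O4 at the transition state.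

The two bonds that are drawn as made and broken stand at C6-S8 with a bond order of 0.50 and C1-O4 with a bond order of 0.54. The remaining links of the ring show C9-C1 with a bond order of 1.38, O4-S8 with a bond order of 1.09 and C6-C9 with a bond order of 2.21. Measured against the two ends of the path, C6-S8 has made 63% of its change in bond order, and C1-O4 has made 44% of its change in bond order. C6-S8 is further along than C1-O4 at the transition state. Across the pair, the two forming and breaking bonds have made 53% of their change in bond order on average at the transition state. The blind forecast that the transition state would be central holds: the saddle point is central.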